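The forecaster looked at `CC[B:1](CC)[CH2:4][C:7](c1ccoc1)=[O:9]>>CC[B:1](CC)[O:9][C:7](c1ccoc1)=[CH2:4]` and thought of boron moving through a ring of B1, C4, C7 and O9. As drawn, from left to right, this step is a 1,3-shift of boron from carbon to oxygen in an alpha-boryl ketone.

What does the drawing itself give? B1 carries two ethyl groups and is bonded to C4, a methylene carbon. C4 is bonded to the carbonyl carbon C7, which also bears the furan ring. The bond B1-O9 forms and B1-C4 breaks, while C7-O9 drops to a single bond and C4-C7 rises to a double bond. In the product, O9 links B1 to C7, and C4 is the methylene end of the new double bond. The ethyl groups and the furan ring stand unchanged on both sides of the arrow.

What could make such a shift easy? The forecaster reasoned that three-coordinate boron would offer an empty orbital to the lone pair on O9. It judged that this lone pair would already be in position near boron. It expected the breaking and the forming to run simultaneously, and that too would ease the climb.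

What should the two changing bonds look like at the transition state? The forecaster expected B1-C4 to be stretched beyond its normal length. It expected B1-O9 to stay clearly longer than a normal single bond, with the two lengths about equal. The forecaster concluded that the transition state would be central and balanced between reactant and product.

That makes a height, two lengths and a shape, and each claim has to be checked on its own. What has to be known first is the height of the climb. Energies are given in electronic energy with zero-point energy at PBE0-D3(BJ)/def2-TZVP//B3LYP-D3(BJ)/def2-SVP in the gas phase and a barrier is counted from the minimum at the reactant end of the path, unless something else is named. The calculation gives a barrier that comes to 4.6 kcal/mol in electronic energy with zero-point energy above the minimum at the reactant end of the path at PBE0-D3(BJ)/def2-TZVP//B3LYP-D3(BJ)/def2-SVP in the gas phase. The blind forecast of 11.0 kcal/mol for the barrier in electronic energy with zero-point energy above the minimum at the reactant end of the path at PBE0-D3(BJ)/def2-TZVP//B3LYP-D3(BJ)/def2-SVP in the gas phase proved 6.4 kcal/mol too high.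

How do the two ends of the path compare in energy? Here the answer is a reaction energy that comes to -15.0 kcal/mol in electronic energy with zero-point energy between the minima at the two ends of the path at PBE0-D3(BJ)/def2-TZVP//B3LYP-D3(BJ)/def2-SVP in the gas phase.

Now the geometry, beginning with the bond that breaks. The optimised structures have B1-C4 measuring 1.60 Å at the reactant end of the path, then B1-C4 measuring 1.91 Å at the transition state. The forecast of 1.90 Å for B1-C4 proved 0.01 Å too short, which counts as a hit.

The bond that forms has to pass the same test. In the calculation there is B1-O9 measuring 1.37 Å at the product end of the path, and then B1-O9 measuring 1.55 Å at the transition state. The forecast of 1.90 Å for B1-O9 proved 0.35 Å too long.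

Distances alone leave the bonding unmeasured. By bond order is meant the Wiberg bond order in the IAO basis, by charge the IAO charge, at B3LYP-D3(BJ)/def2-SVP. What bonding do the two boron bonds carry at the transition state? They show a bond order of 0.74 for B1-O9 at the transition state and a bond order of 0.54 for B1-C4. And the two bonds through C7? They show a bond order of 1.31 for C4-C7 and a bond order of 1.29 for C7-O9.

Has charge moved on the way up? For boron the calculation has a charge of 0.37 e on B1 at the reactant end of the path and a charge of 0.32 e on B1 at the transition state. For the oxygen it has a charge of -0.43 e on O9 at the reactant end of the path and a charge of -0.37 e on O9 at the transition state. The methylene carbon shows a charge of -0.43 e on C4 at the reactant end of the path and a charge of -0.44 e on C4 at the transition state.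

One question remains: how far along the path do the bonds stand? B1-O9 has covered 60% of the way to its product bond order, and B1-C4 has covered 45% of the way to its product bond order. At the transition state, B1-C4 is less advanced than B1-O9. On average the two forming and breaking bonds stand at 52% of their change in bond order at the transition state. The blind forecast that the transition state would be central holds: the transition state is central.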